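The oxazol-2-yl member is drawn as `C[C@@H:7](c1ncco1)[OH:1].CC(C)[CH:9]=[O:5]>>C[C:7](c1ncco1)=[O:1].CC(C)[CH2:9][OH:5]`, and the 3-furyl member as `C[C@H:7](c1ccoc1)[OH:1].CC(C)[CH:9]=[O:5]>>C[C:7](c1ccoc1)=[O:1].CC(C)[CH2:9][OH:5]`. The pair shown is made of two reactions of a single class: from left to right as drawn, an uncatalysed transfer of two hydrogens from an alcohol to a carbonyl group each time.

The single change between the two reactions is the ring on C7. The oxazol-2-yl member carries a five-membered ring with one oxygen and one nitrogen, joined to C7 through the ring carbon between those two atoms; the 3-furyl member carries a five-membered ring with one oxygen, joined to C7 through a ring carbon that has no bond to that oxygen. On the left-hand side of each reaction stand a secondary alcohol, with H7 and O1 on C7 and H1 on O1, and an aldehyde with C9 and O5 as its carbonyl atoms. On the right-hand side stand a ketone with C7 as its carbonyl carbon and a primary alcohol that bears the former H7 on C9 and the former H1 on O5. The new bonds are H7-C9 and H1-O5; H7-C7 and O1-H1 are gone. C7-O1 rises to a double bond, and C9-O5 drops to a single bond. On both sides the changed ring stands directly on C7, an atom whose bonds change, and next to O1, in a different molecule from C9 and O5.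

Both reaction energies are defined alike: the difference between the separate, relaxed molecules of the two sides, with the left-hand side subtracted; neither the kind of energy nor the medium changes: each number is an electronic reaction energy in the gas phase; which member has the lower, that is the more negative, reaction energy is said only for differences above 1.0 kcal/mol; structures are not part of the comparison: reactants and products are those optimised at B3LYP-D3(BJ)/def2-SVP for both levels.

For the reaction energy at M06-2X/def2-TZVP the calculation returns -0.8 kcal/mol for the oxazol-2-yl member and -6.1 kcal/mol for the 3-furyl member, so that the 3-furyl member lies 5.3 kcal/mol lower.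

At ωB97M-V/def2-TZVP the oxazol-2-yl member shows a reaction energy of -0.5 kcal/mol, the 3-furyl member one of -5.9 kcal/mol: the 3-furyl member is lower in reaction energy by 5.4 kcal/mol.

Run the 3-furyl member's reaction forwards and the oxazol-2-yl member's backwards, on paper: the energy of that exchange is the 3-furyl member's reaction energy less the oxazol-2-yl member's.

From M06-2X/def2-TZVP to ωB97M-V/def2-TZVP, +0.3 kcal/mol is the shift of the oxazol-2-yl member's reaction energy and +0.2 kcal/mol that of the 3-furyl member's; the difference between the two changes by 0.1 kcal/mol, from -5.3 kcal/mol to -5.4 kcal/mol.

Within the class (249 counted pairs from 225 reactions), one reaction energy shifts by 0.2 kcal/mol and a pair's difference by 0.2 kcal/mol (median sizes); in eight pairs out of ten the difference changes by 0.4 kcal/mol at most; a lower member can be named at M06-2X/def2-TZVP in 154 pairs: at ωB97M-V/def2-TZVP the same member is lower in 150, the other in none, and the call is too close in 4; this pair is part of that count.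

In the case of one more pair from this class, the difference at M06-2X/def2-TZVP is kept as the estimate at ωB97M-V/def2-TZVP, with 0.4 kcal/mol either way covering eight cases out of ten; of the 154 ranked pairs the ranking survives in 150; here the difference is no steadier than a single reaction energy, whose median shift is 0.2 kcal/mol against 0.2 kcal/mol; whether either level is right in itself, these counts do not say.

This pair: a change of 0.1 kcal/mol in the difference, within the 0.4 kcal/mol that covers eight pairs in ten; the ranking is the same both times: the 3-furyl member lies lower at M06-2X/def2-TZVP and at ωB97M-V/def2-TZVP.

How often such an estimate holds was counted on some computed cases of the class; for further cases it may hold less often.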